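What happens, bond by bond, when these two molecules react: `COC(=O)[c:9]1nc[cH:6][n:7][n:5]1.CO[C:2]#[CH:1]>>COC(=O)[c:9]1nc[cH:6][cH:1][c:2]1OC.[N:7]#[N:5]`?

Let us begin with the drawing and take it slowly. Here partner A is `COC(=O)[c:9]1nc[cH:6][n:7][n:5]1`, which bears N5, C6, N7 and C9, and partner B is `[CH:1]#[C:2]OC`, which bears C1 and C2. The ring of partner A has six members, three of them nitrogen atoms. C9 is the ring carbon that bears the ester group. C9 is bonded to N5, N5 to N7, and N7 to C6, which carries a hydrogen. In partner B, C2 bears the methoxy group, C1 bears a hydrogen, and a triple bond joins them. The ester group thus sits directly on a reacting ring carbon, and the methoxy group directly on a reacting alkyne carbon.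

Now compare the two sides of the arrow. In the product ring, C2 is bonded to C9 and C1 to C6, and N5 and N7 have left as dinitrogen. Two bonds form, C9-C2 and C6-C1, and two break, C9-N5 and N7-C6. The step drawn here, read from left to right, is a Diels-Alder reaction of a triazine or pyridazine with an alkyne in which dinitrogen leaves in the same kinetic step. From the saddle point the path followed at this level leads down to the aromatic ring and dinitrogen and passes the bicyclic adduct's geometry without stopping at a minimum.

That leaves several questions. Do the two new bonds grow at the same pace, or does one run ahead? How do the breaking bonds keep up? Which partner gives electrons? How high is the climb, and what does the bending cost?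

Take the saddle point. The optimised structure has C9-C2 at 2.53 Å and C6-C1 at 1.97 Å and C9-N5 at 1.37 Å and N7-C6 at 1.39 Å at the transition state. The ring of partner A has C9-N5 measuring 1.33 Å at the reactant end of the path and N7-C6 measuring 1.33 Å.

To say how far each bond has come, we need bond orders, and charges are IAO charges and bond orders are Wiberg bond orders in the IAO basis, at B3LYP-D3(BJ)/def2-SVP. Which new bond has come further? The bond order of C6-C1 at the transition state, 0.47, is larger than that of C9-C2, 0.18, and along the path C9-C2 lags behind C6-C1. In terms of progress, C6-C1 has made 32% of its change in bond order at the transition state, and C9-C2 has made 13% of its change in bond order. And the breaking bonds? Along the path N7-C6 and C9-N5 change together. Where does the saddle point lie between the two ends? The four forming and breaking bonds have made 19% of their change in bond order on average at the transition state, and this is an early transition state. The path runs in two stages through a single transition state, with no minimum between them.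

Which partner gives electrons? Look at the charges on the atoms of the new bonds. Partner B carries 0.15 e on C2 at the reactant end of the path and 0.22 e on C2 at the transition state. It also carries -0.34 e on C1 at the reactant end of the path and -0.27 e on C1 at the transition state. Partner A carries 0.19 e on C9 at the reactant end of the path and 0.11 e on C9 at the transition state.

How high is the climb? For the energies, the setting, unless another is named: electronic energy, B3LYP-D3(BJ)/def2-TZVP//B3LYP-D3(BJ)/def2-SVP, the gas phase, with a barrier measured from the separated molecules. In the calculation, the barrier in electronic energy above the separated molecules in the gas phase, always with the saddle point and the minima on both sides as optimised at B3LYP-D3(BJ)/def2-SVP, comes to 14.9 kcal/mol at B3LYP-D3(BJ)/def2-SVP, 19.8 kcal/mol at M06-2X/6-311+G(d,p), 21.7 kcal/mol at M06-2X/def2-TZVP, 12.4 kcal/mol at PBE0-D3(BJ)/def2-SVP and 19.0 kcal/mol at B3LYP-D3(BJ)/def2-TZVP.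

What does it cost to bend each partner into shape? The electronic distortion energy of partner B at B3LYP-D3(BJ)/def2-SVP in the gas phase, 11.7 kcal/mol, is smaller than that of partner A, 22.3 kcal/mol. Against that stands an electronic interaction energy of -19.2 kcal/mol between the two distorted partners at the transition state at B3LYP-D3(BJ)/def2-SVP in the gas phase.

Where does the step end? The calculation arrives at a reaction energy that comes to -108.0 kcal/mol in electronic energy between the separate, relaxed molecules of the two sides at B3LYP-D3(BJ)/def2-TZVP//B3LYP-D3(BJ)/def2-SVP in the gas phase.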